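`CC(=O)[C@H:2]1[CH:9]=[N:7][CH2:8]1`

Student: What happens when this small ring with the acetyl group opens, and how high is the barrier?

Tutor: Let's start with what the drawing tells us. The reactant holds a four-membered ring made of three carbons and one nitrogen. Going round the ring, C2 is joined to C9, C9 is double-bonded to N7, N7 is joined to C8, and C8 is joined back to C2. C2 carries the acetyl group and one hydrogen. C9 carries one hydrogen. C8 is a methylene carbon with nothing else on it. The acetyl group therefore sits on a ring carbon that has C9, the carbon end of the ring's double bond, on one side and the methylene carbon C8 on the other.

Here is the reaction as drawn: `CC(=O)[C@H:2]1[CH:9]=[N:7][CH2:8]1>>CC(=O)/[CH:2]=[CH:9]\[N:7]=[CH2:8]`.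

The step drawn here, read from left to right, is a four-electron ring opening of a 1-azetine.

Now compare the two sides atom by atom. On the right the ring is gone: a chain runs from the acetyl group through C2 and C9 to N7 and ends at the methylene carbon C8. C2-C8 breaks. C2-C9 rises to a double bond, N7-C8 rises to a double bond, and C9-N7 drops to a single bond. The acetyl group stays on C2 on both sides.

To follow the path, we need two conventions. For the energies, energies are given in electronic energy at B3LYP-D3(BJ)/def2-SVP in the gas phase, unless something else is named, and a barrier is counted from the minimum at the reactant end of the path. For the bonds, by bond order is meant the Wiberg bond order in the IAO basis. In the optimised structure of the transition state, the carbonyl of the acetyl group is s-trans to the forming C2-C9 double bond.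

Where does the transition state lie? The transition state lies at 37% of the stretch of the path in which the bonds change.

The bond to look at there is C2-C8, which links the carbon bearing the acetyl group to the methylene carbon. Here, 37% into the stretch of the path in which the bonds change, the electronic energy at B3LYP-D3(BJ)/def2-SVP in the gas phase stands at 28.3 kcal/mol above the minimum at the reactant end of the path; C2-C8 is 2.13 Å long (bond order 0.54).

How high is the barrier for the step? In the calculation the step has a barrier of 28.3 kcal/mol in electronic energy above the minimum at the reactant end of the path at B3LYP-D3(BJ)/def2-SVP in the gas phase. Beside it stands a barrier of 32.4 kcal/mol in electronic energy above the minimum at the reactant end of the path at ωB97M-V/def2-TZVP//B3LYP-D3(BJ)/def2-SVP in the gas phase.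

In how many stages do the bonds change? Along the path the bonds change in one stage.

And where does the transition state stand between the two ends of the path? Judged by how far the bond changes have come, the transition state is central.

How far along the stretch does the breaking of C2-C8 reach its midpoint? C2-C8 is half changed at 40% of the stretch of the path in which the bonds change.

Stay with C2-C8 and move on along the path. 100% into the stretch of the path in which the bonds change, the electronic energy at B3LYP-D3(BJ)/def2-SVP in the gas phase stands at 3.7 kcal/mol below the minimum at the reactant end of the path; C2-C8 is 2.79 Å long (bond order 0.08). The point at 100% of that stretch is not the path's end: its energy stands 5.7 kcal/mol above the minimum at the product end of the path. The step has a -9.4 kcal/mol reaction energy in electronic energy between the minima at the two ends of the path at B3LYP-D3(BJ)/def2-SVP in the gas phase.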